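I begin with what the forecaster could see. It had the drawn structures, the bonds that change, the level and the medium. It had no number from the calculation. So I read the drawing first, and I commit to each step before I go on.

The reaction is `O=c1o[cH:7][cH:6][cH:4][cH:9]1.C[C:5](C1CC1)=[CH2:1]>>C[C@:5]1(C2CC2)[C@H:7]2OC(=O)[C@H:9]([CH:4]=[CH:6]2)[CH2:1]1`.

As drawn, from left to right, this step is a Diels-Alder reaction of a 2-pyrone with an alkene.

Partner A is `O=c1[cH:9][cH:4][cH:6][cH:7]o1`, which bears C4, C6, C7 and C9, and partner B is `[CH2:1]=[C:5](C)C1CC1`, which bears C1 and C5.

I walk round partner A. It is a six-membered ring with one ring oxygen and a carbonyl carbon beside that oxygen. From the oxygen I meet C7, then C6, C4 and C9, and C9 closes back onto the carbonyl carbon. So C7 sits next to the ring oxygen, and C9 sits next to the carbonyl carbon. Partner B is simple. C1 is a terminal methylene carbon, doubly bonded to C5, and C5 carries a methyl group and a cyclopropyl group.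

Two bonds form: C9-C1 and C7-C5. In the drawn product, C4-C6 rises to a double bond. C9-C4, C6-C7 and C1-C5 each drop to a single bond. C5 ends up bound to four carbons, so it becomes a quaternary centre.

Now the forecaster's line of thought. The forecaster reasoned that the ring carbonyl would make partner A the electron-poor side. It mistook C9 for the electrophilic end of the diene, which in this pyrone is C7, and it expected C1 to be the nucleophilic end of the alkene. The forecaster concluded that C9-C1 should form ahead of C7-C5. The forecaster argued that the substitution at C5 would stretch C7-C5 further. C9-C1 should be short at the transition state, and C7-C5 should be long. The barrier should include a price for the lost ring conjugation of partner A. The forecaster thought that partner B would bring no activating group, and that the new quaternary centre would add to the cost. The forecaster pictured a moderately exothermic concerted step, and it judged that the transition state would be central.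

Now I turn to the calculation, and I start with geometry. The saddle point has a single imaginary frequency of 490i cm-1. I take the bond at the methylene end. The optimised structure has C9-C1 at 2.19 Å at the transition state.

The forecast of 2.12 Å for C9-C1 turned out 0.07 Å too short, which counts as a hit.

The bond at the substituted end comes next. Here the same structure has C7-C5 at 2.22 Å.

The forecast of 2.70 Å for C7-C5 turned out 0.48 Å too long.

For scale, I look at the finished bonds, with C9-C1 at 1.56 Å at the product end of the path and C7-C5 at 1.57 Å. What does the motion at the saddle point do? C9-C1 makes up 46% of the stretching of the two forming bonds in the imaginary mode, and C7-C5 makes up 54% of the stretching of the two forming bonds in the imaginary mode.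

How far have the bonds come? I fix my terms for that: the charges are IAO charges and the bond orders are of Wiberg's kind, in the IAO basis, at B3LYP-D3(BJ)/def2-SVP. The new bonds show a C9-C1 bond order of 0.40 at the transition state and a C7-C5 bond order of 0.36. In the ring of partner A I read a C4-C6 bond order of 1.48, a C9-C4 bond order of 1.35 and a C6-C7 bond order of 1.35. The alkene of partner B shows a C1-C5 bond order of 1.43. C9-C1 has covered 41% of the way to its product bond order. C7-C5 has covered 39% of the way to its product bond order. On average the two forming bonds stand at 40% of their change in bond order.

As to where the saddle point sits on the path, the blind forecast that the transition state would be central does not hold: this is an early transition state.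

I compare the two new bonds directly. C9-C1 and C7-C5 are about equally far along at the transition state, with a synchronicity of 0.96 at the transition state. Along the reaction coordinate, along the path C9-C1 and C7-C5 change together. The path has a single stage.

The frontier orbitals come next. Partner B has the HOMO of partner B at -6.6 eV at B3LYP-D3(BJ)/def2-SVP, and partner A has the LUMO of partner A at -1.9 eV at B3LYP-D3(BJ)/def2-SVP. The gap from the HOMO of partner B to the LUMO of partner A at B3LYP-D3(BJ)/def2-SVP, 4.7 eV, is smaller than the gap from the HOMO of partner A to the LUMO of partner B at B3LYP-D3(BJ)/def2-SVP, 7.1 eV.

That leaves the energies. I set the convention before I use one: the level is ωB97M-V/def2-TZVP//B3LYP-D3(BJ)/def2-SVP in the gas phase, the energies are given in electronic energy and a barrier is counted from the complex of the two partners, unless something else is named. What do the partners pay to reach their shapes at the saddle point, and what do they get back? The 23.3 kcal/mol of electronic energy to distort partner A, the 13.9 kcal/mol of electronic energy to distort partner B and the electronic interaction energy of -20.0 kcal/mol between them add up to the barrier of 17.2 kcal/mol in electronic energy above the separated molecules at B3LYP-D3(BJ)/def2-SVP in the gas phase.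

Over the whole step, the calculation gives a reaction energy of -24.1 kcal/mol between the minima at the two ends of the path, in electronic energy at ωB97M-V/def2-TZVP//B3LYP-D3(BJ)/def2-SVP in the gas phase. Last comes the climb itself, and the path passes over a barrier of 26.6 kcal/mol above the complex of the two partners, in electronic energy at ωB97M-V/def2-TZVP//B3LYP-D3(BJ)/def2-SVP in the gas phase.

The blind forecast of 25.0 kcal/mol for the barrier in electronic energy above the complex of the two partners at ωB97M-V/def2-TZVP//B3LYP-D3(BJ)/def2-SVP in the gas phase turned out 1.6 kcal/mol too low, which counts as a hit.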